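`Brc1ccc(-[c:4]2[n:7][n:5][cH:9][n:8][n:11]2)cc1.C[C:10]#[CH:2]>>C[C:10]1=[CH:2][C@@H:9]2[N:5]=[N:7][C@@:4]1(c1ccc(Br)cc1)[N:11]=[N:8]2`

`Brc1ccc(-[c:4]2[n:7][n:5][cH:9][n:8][n:11]2)cc1.CO[C:10]#[CH:2]>>CO[C:10]1=[CH:2][C@H:9]2[N:5]=[N:7][C@:4]1(c1ccc(Br)cc1)[N:11]=[N:8]2`

The two reactions drawn here belong to one class: read from left to right, each is a Diels-Alder reaction of an azine with an alkyne.

Both reactions share one azine, a tetrazine: a six-membered ring of C4, N7, N5, C9, N8 and N11, with its four nitrogens in two adjacent pairs. C4 carries a phenyl ring with bromine para to the point of attachment, and C9 carries hydrogen. The partner in each case is a terminal alkyne, whose triple bond joins C10 to C2, with hydrogen on C2. In the methyl member and the methoxy member alike, two bonds form, C4-C10 and C9-C2, and the drawing shows no bond breaking. The alkyne thus adds across the two ring carbons, which stand opposite each other. C10-C2 becomes a double bond. N7-N5 and N11-N8 rise to double bonds, while C4-N7, N5-C9, C4-N11 and N8-C9 drop to single bonds. The one group that differs sits on C10: a methyl group in the methyl member, whose alkyne is propyne, and a methoxy group, bound through its oxygen, in the methoxy member, whose alkyne is methoxyethyne. C10 is therefore an atom that gains a bond, and its new partner C4 bears the aryl group. Each product is a bicycle with C4 and C9 as bridgeheads, linked by three two-atom bridges: N7-N5, N11-N8 and C10-C2.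

For either member a barrier is the height above the separated molecules; gaps of 1.0 kcal/mol or less are left uncalled; the geometries come from B3LYP-D3(BJ)/def2-SVP for both kinds of energy, the harmonic frequencies from the same level; the barriers are given at B3LYP-D3(BJ)/def2-SVP, in the gas phase, all of them; the free energies are for 298.15 K, each molecule taken as an ideal gas at 1 atm; the free energy, unlike the electronic energy, counts that two separate molecules give up free motion to reach one saddle point. In electronic energy one finds a barrier of 13.1 kcal/mol for the methyl member and of 13.0 kcal/mol for the methoxy member: 0.1 kcal/mol apart, and so too close to call. The methyl member's barrier stands at 26.0 kcal/mol and the methoxy member's at 24.7 kcal/mol in free energy: the two lie 1.3 kcal/mol apart, and the methoxy member has the lower barrier. Between electronic energy and free energy the two barriers move by +12.9 kcal/mol (the methyl member) and +11.7 kcal/mol (the methoxy member); the gap between the two, counted as the methoxy member's barrier less the methyl member's, changes from -0.1 kcal/mol to -1.3 kcal/mol, by 1.2 kcal/mol. Across 100 counted pairs of 84 reactions in this class, the same change of the kind of energy moves a barrier by 13.5 kcal/mol in the median and a pair's gap by 1.2 kcal/mol, sizes without sign; eight of ten gaps move by 1.8 kcal/mol or less; the order that is called in electronic energy, in 46 pairs, stands in free energy in 28, is turned round in 1 and is too close to call in 17; this pair is among those counted. Where a further pair of the class comes in, the gap in electronic energy stands for the gap in free energy, give or take 1.8 kcal/mol in eight cases of ten; the barriers themselves move at least twice as far: 13.5 kcal/mol in the median against 1.2 kcal/mol; these numbers are on the change of the kind of energy alone, not on how true the harmonic treatment is. Worked on this pair: a move of 1.2 kcal/mol, within the allowance of 1.8 kcal/mol; in electronic energy the two are too close to call; in free energy the methoxy member has the lower barrier.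

How often such an estimate holds was counted on some computed cases of the class; for further cases it may hold less often.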